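Look at the four-membered ring of the cyclobutanone `O=[C:7]1[CH2:4][CH:5](C(F)(F)F)[CH2:3]1`. C7 carries the carbonyl oxygen. Its two neighbours in the ring, C4 and C3, are methylene groups, and C5, across the ring from C7, bears the trifluoromethyl group and one hydrogen. What has to happen when this ring comes apart? Two ring bonds must break, C4-C5 and C3-C7. C4-C7 rises to a double bond, and so does C5-C3. The carbonyl carbon leaves with C4, and the carbon with the trifluoromethyl group leaves with C3.

The step drawn here, read from left to right, is a [2+2] cycloreversion of a cyclobutanone to a ketene and an alkene.

The saddle point and the minima on both sides were optimised at B3LYP-D3(BJ)/def2-SVP, and every other level you meet today is a single point on those structures. So what do you want to know? How high is the saddle point at each level? What separates the two sides of the reaction at each level? And how large is the shift for each level against the geometry's own? You need one convention to begin: the level is B3LYP-D3(BJ)/def2-SVP in the gas phase and the energies are given in electronic energy, unless something else is named; a barrier is counted from the reactant at its lowest located minimum.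

How high, then? Keeping the structures of the saddle point and of the minima on both sides as B3LYP-D3(BJ)/def2-SVP gave them, the barrier in electronic energy above the reactant at its lowest located minimum in the gas phase is 57.7 kcal/mol at B3LYP-D3(BJ)/def2-SVP, 63.9 kcal/mol at PBE0-D3(BJ)/def2-SVP and 63.8 kcal/mol at ωB97X-D/def2-TZVP.

Now turn to the products, the ketene `C=C=O` and the alkene `C=CC(F)(F)F`. What lies between them and the cyclobutanone? The calculation gives a 30.4 kcal/mol reaction energy in electronic energy between the separate, relaxed molecules of the two sides at B3LYP-D3(BJ)/def2-SVP in the gas phase. Next comes a 39.3 kcal/mol reaction energy in electronic energy between the separate, relaxed molecules of the two sides at PBE0-D3(BJ)/def2-SVP//B3LYP-D3(BJ)/def2-SVP in the gas phase. Then you have a 30.2 kcal/mol reaction energy in electronic energy between the separate, relaxed molecules of the two sides at ωB97X-D/def2-TZVP//B3LYP-D3(BJ)/def2-SVP in the gas phase.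

Back to the saddle point. How large is each shift of the barrier? Take the levels in the same order as before. In electronic energy in the gas phase, the change from B3LYP-D3(BJ)/def2-SVP to PBE0-D3(BJ)/def2-SVP//B3LYP-D3(BJ)/def2-SVP raises the barrier, counted from the reactant at its lowest located minimum, by 6.2 kcal/mol. And for the remaining level, in electronic energy in the gas phase, the change from B3LYP-D3(BJ)/def2-SVP to ωB97X-D/def2-TZVP//B3LYP-D3(BJ)/def2-SVP raises the barrier, counted from the reactant at its lowest located minimum, by 6.0 kcal/mol.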